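`CC[C:4](=[O:7])/[CH:8]=[C:1](/C)[O:3][C:5](=O)c1ccccc1F`

Two bonds define this reaction: O7-C5 forms and O3-C5 breaks, as the aroyl carbon C5 passes from one oxygen of the molecule to the other. In the same step, C4-C8 rises to a double bond and C1-O3 rises to a double bond, while O7-C4 drops to a single bond and C8-C1 drops to a single bond. One molecule goes in and one comes out, and no other species takes part.

The reactant is `CC[C:4](=[O:7])/[CH:8]=[C:1](/C)[O:3][C:5](=O)c1ccccc1F`. Its three-carbon chain runs from C4 through C8 to C1. C4 is a ketone carbon, carrying an ethyl group and the carbonyl oxygen O7. C8 carries one hydrogen and stands between C4 and C1, to which it is joined by a carbon-carbon double bond. C1 carries a methyl group and the oxygen O3, and O3 links C1 to C5. C5 is the carbonyl carbon of an ester: besides O3 it bears its own carbonyl oxygen and a benzene ring, and that ring has a fluorine atom ortho to the ring carbon attached to C5.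

The product is `CC/[C:4]([O:7][C:5](=O)c1ccccc1F)=[CH:8]/[C:1](C)=[O:3]`, an isomer of the reactant. The ethyl group remains on C4, which now carries O7 as its ester oxygen and is doubly bonded to C8. C8 keeps its hydrogen. The methyl group remains on C1, which is now a ketone carbon with O3 as its carbonyl oxygen, so an acetyl group stands on C8. The fluorinated benzene ring remains on C5, and C5 keeps its carbonyl oxygen. In the reactant the ketone lies at the ethyl end of the chain and the ester at the methyl end; in the product these two functions have exchanged ends.

35 reactions that we have computed ourselves make up a card of this reaction's class: each, as drawn, a 1,5-shift of an acyl group between the two oxygens of an enol ester of a 1,3-dicarbonyl compound, each with a path that joins its two ends; all of them start from an enol formate, acetate or other ester formed at the acetyl group of a 1,3-diketone, or an enol acetate formed at the formyl group of a 3-oxoaldehyde, and have 14 to 23 non-hydrogen atoms in all; of this reaction the same holds, and the card was counted without it. Energies are electronic energies at ωB97M-V/def2-TZVP//B3LYP-D3(BJ)/def2-SVP in the gas phase; a barrier counts from the minimum at the reactant end of the path. The card's barriers have a median of 14.5 kcal/mol, which is the card's estimate for this reaction; eight of ten lie between 12.4 kcal/mol and 16.6 kcal/mol. As an estimate for a member left out, the median of the others has a mean absolute error of 1.1 kcal/mol; for 77% of the members it lies within two kcal/mol. This reaction's calculated barrier is 13.8 kcal/mol. That lies inside the span of the card's middle eight tenths. At 0.7 kcal/mol too high, the estimate's miss is about as large as the card's mean error of 1.1 kcal/mol. At the saddle point, O7-C5: between 1.67 Å and 1.78 Å in eight of ten of the card's reactions, 1.75 Å in their median, which is the estimate, 1.68 Å in the calculation, 0.07 Å apart; O3-C5: between 1.68 Å and 1.80 Å in eight of ten of the card's reactions, 1.76 Å in their median, which is the estimate, 1.68 Å in the calculation, 0.08 Å apart. The saddle point is central, judged by how far the bond changes have come.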